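Step to work through: `[H]/[N:5]=[CH:7]\N.C=N[CH:4]([NH2:2])[CH2:6]C>>[H]/[N:2]=[CH:4]/N=C.C[CH2:6][CH:7](N)[NH2:5]`.

The forecaster thought of a concerted group transfer through a ring of six atoms: H2, N2, C4, C6, C7 and N5. The forecaster pictured C6 with its methyl moving from C4 to C7, while H2 would pass from N2 to N5. That would make a double group transfer, with a carbon group migrating in place of a second hydrogen. The forecaster reasoned that such an alkyl shift would be costly, since a saturated carbon would have to be partly bonded to two partners at once. Its overlap should be poor compared with that of a migrating hydrogen. The forecaster assumed that nothing polar would lower that cost. A barrier typical of concerted carbon-group transfers was what it expected. The forecaster judged the overall energy change to be small. It reasoned that the transition state should then sit roughly midway along the path, central and skewed to neither side. C7-C6 should still be long at that point. H2-N2 should be stretched beyond a normal bond there and still unbroken.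

Now the structures again, before any numbers. C4 carries N2, C6 and the nitrogen that ends in the methylene group; C7 carries N5 and an amino group. Two bonds form, C7-C6 and N5-H2, and two break, C6-C4 and H2-N2. C4-N2 gains double-bond character and C7-N5 drops to a single bond. Partner A is `C=N[CH:4]([NH2:2])[CH2:6]C`, which bears N2, H2, C4 and C6, and partner B is `[H]/[N:5]=[CH:7]\N`, which bears N5 and C7.

Convention for the energies: barriers are counted from the separated molecules; unless something else is named they are given in electronic energy, in the gas phase, at ωB97M-V/def2-TZVP//B3LYP-D3(BJ)/def2-SVP. The geometry method alone comes out with a barrier in electronic energy above the separated molecules at B3LYP-D3(BJ)/def2-SVP in the gas phase that comes to 62.2 kcal/mol. The figure to work with is a barrier in electronic energy above the separated molecules at ωB97M-V/def2-TZVP//B3LYP-D3(BJ)/def2-SVP in the gas phase that comes to 76.4 kcal/mol. The blind forecast of 45.0 kcal/mol for the barrier in electronic energy above the separated molecules at ωB97M-V/def2-TZVP//B3LYP-D3(BJ)/def2-SVP in the gas phase came out 31.4 kcal/mol too low.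

How is that climb split at the transition state? Partner A needs 128.5 kcal/mol of electronic energy to distort partner A into its transition-state shape at B3LYP-D3(BJ)/def2-SVP in the gas phase. Partner B asks for 7.4 kcal/mol of electronic energy to distort partner B into its transition-state shape at B3LYP-D3(BJ)/def2-SVP in the gas phase. Against these the calculation has an electronic interaction energy of -73.8 kcal/mol between the two distorted partners at the transition state at B3LYP-D3(BJ)/def2-SVP in the gas phase.

On to the geometry. The optimised transition state has a single imaginary frequency of 400i cm-1, and the path has a single stage. At the carbon end of the transfer, the new bond shows up as C7-C6 measuring 2.54 Å at the transition state. The forecast of 2.20 Å for C7-C6 came out 0.34 Å too short. The hydrogen starts out with H2-N2 measuring 1.03 Å at the reactant end of the path and reaches H2-N2 measuring 1.58 Å at the transition state. The forecast of 1.30 Å for H2-N2 came out 0.28 Å too short. The other two bonds of the ring stand at C6-C4 measuring 2.46 Å and N5-H2 measuring 1.09 Å.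

A definition for the notes: by bond order is meant the Wiberg bond order in the IAO basis, by charge the IAO charge, at B3LYP-D3(BJ)/def2-SVP. The migrating carbon goes from a charge of -0.24 e on C6 at the reactant end of the path to a charge of -0.45 e on C6 at the transition state. Between the molecules, partner A has taken up 0.24 e of charge at the transition state, and partner B has given up 0.24 e of charge at the transition state. The two bonds that shift in order show C4-N2 with a bond order of 1.58 at the transition state and C7-N5 with a bond order of 1.41.

Now progress, carbon side: C7-C6 stands at 25% of its change in bond order, and C6-C4 stands at 71% of its change in bond order. Hydrogen side: H2-N2 stands at 78% of its change in bond order, and N5-H2 stands at 75% of its change in bond order. On average the four forming and breaking bonds stand at 62% of their change in bond order. The calculation also has a synchronicity of 0.80 at the transition state. For the sequence, along the path H2-N2 changes before C7-C6, and along the path H2-N2 and N5-H2 change together. On the look of the transition state, the blind forecast that the transition state would be central does not hold: this is a late transition state.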